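All four paths start from the same two molecules, `CC(=O)/[CH:8]=[N+:7](/C)[O-:4]` and `C[Se][CH:1]=[CH2:6]`. In the first of them C8 carries the acetyl group, N7 carries a methyl group and a formal positive charge, and O4 carries a formal negative charge. In the second, C1 carries the selenium atom with its methyl group, and C6 is the methylene end. Every path joins these two molecules by two new bonds, and every product holds a ring of five atoms. C8-N7 drops to a single bond, and C1-C6 drops to a single bond. At each transition state the reacting atoms form a ring of five atoms, and in all four the acetyl carbonyl group is s-trans to the reacting C8-N7 double bond.

Where, then, is the fork? It lies in which end of C1-C6 meets which end of the other molecule. On the exo substituted carbon at carbon path and the endo substituted carbon at carbon path, C8-C1 and O4-C6 are the new bonds, as in `CC(=O)/[CH:8]=[N+:7](/C)[O-:4].C[Se][CH:1]=[CH2:6]>>C[Se][C@H:1]1[C@@H:8](C(C)=O)[N:7](C)[O:4][CH2:6]1`. These two paths end in `C[Se][C@@H:1]1[CH2:6][O:4][N:7](C)[C@@H:8]1C(C)=O` and `C[Se][C@H:1]1[CH2:6][O:4][N:7](C)[C@@H:8]1C(C)=O`. On the endo substituted carbon at oxygen path and the exo substituted carbon at oxygen path, C8-C6 and O4-C1 are the new bonds, as in `CC(=O)/[CH:8]=[N+:7](/C)[O-:4].C[Se][CH:1]=[CH2:6]>>C[Se][C@H:1]1[O:4][N:7](C)[C@H:8](C(C)=O)[CH2:6]1`. These two end in `C[Se][C@@H]1C[C@@H](C(C)=O)N(C)O1` and `C[Se][C@H]1C[C@@H](C(C)=O)N(C)O1`. Each pair thus makes one set of bonds, and its two members differ by the names endo and exo. Three questions stand open. How far have the new bonds come at each transition state? How high is each barrier? What in the transition states goes with the barrier?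

Take the new bonds of the carbon at carbon pair. For what follows, by bond order is meant the Wiberg bond order in the IAO basis, by charge the IAO charge, at B3LYP-D3(BJ)/def2-SVP. In the optimised structure of the exo path, C8-C1 has covered 38% of the way to its product bond order at the transition state of the exo substituted carbon at carbon path, and O4-C6 has covered 45% of the way to its product bond order. The endo path of this pair has its own values: C8-C1 has covered 41% of the way to its product bond order at the transition state of the endo substituted carbon at carbon path, and O4-C6 has covered 45% of the way to its product bond order. On that endo path, at the transition state of the endo substituted carbon at carbon path, O4-C6 and C8-C1 are about equally far along.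

The carbon at oxygen pair comes next, with its other set of bonds. Here C8-C6 has covered 44% of the way to its product bond order at the transition state of the endo substituted carbon at oxygen path, and O4-C1 has covered 37% of the way to its product bond order. On the exo member, C8-C6 has covered 44% of the way to its product bond order at the transition state of the exo substituted carbon at oxygen path, and O4-C1 has covered 33% of the way to its product bond order.

Where on its path does each transition state stand? For the carbon at carbon pair, the transition state of the exo substituted carbon at carbon path is central, and the transition state of the endo substituted carbon at carbon path is central. For the carbon at oxygen pair, the transition state of the endo substituted carbon at oxygen path is central, while the transition state of the exo substituted carbon at oxygen path is early.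

How high are the barriers? Throughout, barriers are counted from the separated molecules; unless something else is named they are given in electronic energy, in the gas phase, at ωB97M-V/def2-TZVP//B3LYP-D3(BJ)/def2-SVP. The exo member of the carbon at carbon pair comes with a barrier on the exo substituted carbon at carbon path of 15.1 kcal/mol in electronic energy above the separated molecules at ωB97M-V/def2-TZVP//B3LYP-D3(BJ)/def2-SVP in the gas phase. Its endo member shows a barrier on the endo substituted carbon at carbon path of 14.1 kcal/mol in electronic energy above the separated molecules at ωB97M-V/def2-TZVP//B3LYP-D3(BJ)/def2-SVP in the gas phase. In the pair that makes O4-C1, the endo member comes with a barrier on the endo substituted carbon at oxygen path of 12.5 kcal/mol in electronic energy above the separated molecules at ωB97M-V/def2-TZVP//B3LYP-D3(BJ)/def2-SVP in the gas phase. The exo member of that pair shows a barrier on the exo substituted carbon at oxygen path of 11.7 kcal/mol in electronic energy above the separated molecules at ωB97M-V/def2-TZVP//B3LYP-D3(BJ)/def2-SVP in the gas phase.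

What happens when the name stays and the set of bonds changes? For the endo name, the barrier in electronic energy above the separated molecules at ωB97M-V/def2-TZVP//B3LYP-D3(BJ)/def2-SVP in the gas phase on the endo substituted carbon at oxygen path, 12.5 kcal/mol, is lower than that on the endo substituted carbon at carbon path, 14.1 kcal/mol. For the exo name, the barrier in electronic energy above the separated molecules at ωB97M-V/def2-TZVP//B3LYP-D3(BJ)/def2-SVP in the gas phase on the exo substituted carbon at carbon path, 15.1 kcal/mol, is higher than that on the exo substituted carbon at oxygen path, 11.7 kcal/mol. Across all four, the calculation has a range of 3.4 kcal/mol between the lowest and the highest value of the barrier in electronic energy above the separated molecules at ωB97M-V/def2-TZVP//B3LYP-D3(BJ)/def2-SVP in the gas phase in the series.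

And within the carbon at oxygen pair, where only the name changes? In the calculation, the barrier in electronic energy above the separated molecules at ωB97M-V/def2-TZVP//B3LYP-D3(BJ)/def2-SVP in the gas phase of the exo substituted carbon at oxygen path and that of the endo substituted carbon at oxygen path lie 0.8 kcal/mol apart, which counts as about the same. The exo substituted carbon at oxygen path and the endo substituted carbon at oxygen path lie too close to name a winner.

What do the transition states carry in charge? Start with C8, the atom that all four paths share as a bond end. The carbon at carbon pair shows -0.10 e on C8 at the transition state of the exo substituted carbon at carbon path and -0.09 e on C8 at the transition state of the endo substituted carbon at carbon path. The carbon at oxygen pair shows -0.08 e on C8 at the transition state of the endo substituted carbon at oxygen path and -0.08 e on C8 at the transition state of the exo substituted carbon at oxygen path. O4 is the other end of the molecule that holds C8. In rising order of the charge on O4 at the transition state: the exo substituted carbon at oxygen path, -0.45 e, and the endo substituted carbon at oxygen path, -0.43 e, about the same; the endo substituted carbon at carbon path, -0.39 e, and the exo substituted carbon at carbon path, -0.39 e, about the same.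

Does the charge on O4 at the transition state go along with the barrier?

Among the four paths, in every pair that differs in both, the lower barrier in electronic energy above the separated molecules at ωB97M-V/def2-TZVP//B3LYP-D3(BJ)/def2-SVP in the gas phase goes with the more negative charge on O4 at the transition state.

Now the reaction energies. In rising order of the reaction energy in electronic energy between the separate, relaxed molecules of the two sides at ωB97M-V/def2-TZVP//B3LYP-D3(BJ)/def2-SVP in the gas phase: the endo substituted carbon at oxygen path, -34.4 kcal/mol; the exo substituted carbon at oxygen path, -33.2 kcal/mol; the endo substituted carbon at carbon path, -32.1 kcal/mol; the exo substituted carbon at carbon path, -30.9 kcal/mol.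

Does the reaction energy go along with the barrier here?

Among the four paths, in every pair that differs in both, the lower barrier in electronic energy above the separated molecules at ωB97M-V/def2-TZVP//B3LYP-D3(BJ)/def2-SVP in the gas phase goes with the lower reaction energy between the separate, relaxed molecules of the two sides.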